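`O=[C:4]=[CH:7]Br.FC(F)[CH:2]=[O:8]>>O=[C:4]1[C@H:7](Br)[C@@H:2](C(F)F)[O:8]1`

`O=[C:4]=[CH:7]F.FC(F)[CH:2]=[O:8]>>O=[C:4]1[C@H:7](F)[C@@H:2](C(F)F)[O:8]1`

Read from left to right, both reactions drawn here are of one class: each is a [2+2] cycloaddition of a ketene with a carbonyl compound to a beta-lactone.

Both reactions share one partner, difluoroacetaldehyde, whose carbonyl carbon C2 is double-bonded to O8 and carries a difluoromethyl group and a hydrogen. They also share the ketene skeleton: the central carbon C4 holds the terminal oxygen and is double-bonded to C7, and C7 carries one hydrogen. In each reaction the new bonds are C7-C2 and C4-O8, so two bonds form and a four-membered ring closes through C4, C7, C2 and O8. C7-C4 drops to a single bond, and C2-O8 drops to a single bond. The one group that is changed stands on C7: a bromine atom in the bromo member, a fluorine atom in the fluoro member. C7 gains a bond in the reaction, so this halogen sits directly on a reacting atom. The bromo member gives the bromo beta-lactone and the fluoro member the fluoro beta-lactone, each with its halogen on ring carbon C7 and the difluoromethyl group on ring carbon C2.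

One set of geometries, from B3LYP-D3(BJ)/def2-SVP, serves both levels; the two barriers have the same kind of zero: the separated molecules; the barriers are given in electronic energy, in the gas phase; at 1.0 kcal/mol or less a gap counts as too close to call. The bromo member comes to a barrier of 18.2 kcal/mol at B3LYP/def2-SVP, the fluoro member to one of 11.5 kcal/mol: the two lie 6.7 kcal/mol apart, and the fluoro member has the lower barrier. At B3LYP-D3(BJ)/def2-SVP the calculation gives 13.2 kcal/mol for the bromo member and 7.1 kcal/mol for the fluoro member: the fluoro member has the lower barrier, by 6.1 kcal/mol. Going from B3LYP/def2-SVP to B3LYP-D3(BJ)/def2-SVP, the barrier of the bromo member moves by -5.0 kcal/mol, that of the fluoro member by -4.4 kcal/mol; the fluoro member's barrier less the bromo member's makes a gap of -6.7 kcal/mol before the change and of -6.1 kcal/mol after, a move of 0.6 kcal/mol. Among 461 counted pairs that 357 reactions of the class form, the same change of level moves a barrier by 5.6 kcal/mol in the median and a pair's gap by 0.7 kcal/mol, sizes without sign; eight of ten gaps move by 1.4 kcal/mol or less; 356 of the pairs have a gap that is called at B3LYP/def2-SVP: at B3LYP-D3(BJ)/def2-SVP the order is kept in 318 of these, turned round in 1 and too close to call in 37; this pair is among those counted. Turning to a further pair of the class, the gap at B3LYP-D3(BJ)/def2-SVP is estimated as the gap at B3LYP/def2-SVP, plus or minus 1.4 kcal/mol in eight cases of ten; against a gap's 0.7 kcal/mol, a barrier's own median move is 5.6 kcal/mol: twice as much or more; how true either level is lies outside these numbers. Here the gap moves by 0.6 kcal/mol, which is within the allowance of 1.4 kcal/mol; the pair's order holds: the fluoro member has the lower barrier at B3LYP/def2-SVP and at B3LYP-D3(BJ)/def2-SVP.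

How often such an estimate holds was counted on some computed cases of the class; for further cases it may hold less often.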